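Two bonds have to be made in `C[CH:3]=[N+:7]=[N-:4].COc1ccc([N:5]=[C:9]=[S:6])cc1>>COc1ccc(/[N:5]=[C:9]2\[N:4]=[N:7][C@H:3](C)[S:6]2)cc1`: C3-S6 and N4-C9. C3 is the diazo carbon with its methyl group, and N4 is the end nitrogen of the diazo unit, joined to C3 through N7. S6 is the sulfur of the isothiocyanate, and C9 is the central carbon bonded to it. C3-N7 drops to a single bond. S6-C9 drops to a single bond as well. The diazo unit and the carbon-sulfur pair are each tied at both ends by the new bonds, so a ring closes. The product `COc1ccc(/N=C2\N=N[C@H](C)S2)cc1` has a five-membered ring, with the methyl group on one ring carbon and the aryl-bearing nitrogen attached to the other.

As drawn, from left to right, this step is a 1,3-dipolar cycloaddition of a diazo compound to an isothiocyanate. This way round at the carbon-sulfur double bond is one of several ways in which these two partners could add: at either double bond of the isothiocyanate group, and either way round at each; calculation alone does not settle which way such partners take in an experiment.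

As a chemist planning a reaction, I want to ask three plain things of any computed barrier. How high is the saddle point between these two ends? From what starting place is that height taken? How much does the figure move when the method changes and the structures stay put?

Some ground rules come before any figure: the level is ωB97M-V/def2-TZVP//B3LYP-D3(BJ)/def2-SVP in the gas phase, the energies are given in electronic energy and a barrier is counted from the separated molecules, unless something else is named. For this saddle point the calculation finds a barrier that comes to 20.9 kcal/mol in electronic energy above the separated molecules at ωB97M-V/def2-TZVP//B3LYP-D3(BJ)/def2-SVP in the gas phase. The pair sitting together as a complex is another place to start, and from there the calculation has a barrier that comes to 24.6 kcal/mol in electronic energy above the complex of the two partners at ωB97M-V/def2-TZVP//B3LYP-D3(BJ)/def2-SVP in the gas phase.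

The same question can be put to the method that built the geometries. Counted from the complex of the two partners the barrier in electronic energy at B3LYP-D3(BJ)/def2-SVP in the gas phase is 5.7 kcal/mol higher than counted from the separated molecules. Keep basis-set superposition in mind: with a double-zeta basis, partners that sit close use each other's basis functions, so the complex and the saddle point both come out a few kcal/mol too low relative to the separated molecules.

Now the third question, with the structures left untouched and only the method swapped. The barrier in electronic energy above the separated molecules in the gas phase, always with the saddle point and the minima on both sides as optimised at B3LYP-D3(BJ)/def2-SVP, comes to 18.5 kcal/mol at B3LYP-D3(BJ)/def2-SVP, 23.3 kcal/mol at M06-2X/def2-TZVP, 24.3 kcal/mol at ωB97X-D/def2-TZVP and 20.9 kcal/mol at ωB97M-V/def2-TZVP. Each of the two other methods can then be held up against the one behind the geometries. Set against B3LYP-D3(BJ)/def2-SVP, M06-2X/def2-TZVP//B3LYP-D3(BJ)/def2-SVP raises the barrier, counted from the separated molecules, by 4.8 kcal/mol; both barriers are in electronic energy in the gas phase. Set against B3LYP-D3(BJ)/def2-SVP, ωB97X-D/def2-TZVP//B3LYP-D3(BJ)/def2-SVP raises the barrier, counted from the separated molecules, by 5.8 kcal/mol; both barriers are in electronic energy in the gas phase.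

That leaves the far end of the path, where the ring stands closed. The step has a reaction energy of -16.2 kcal/mol in electronic energy between the minima at the two ends of the path at ωB97M-V/def2-TZVP//B3LYP-D3(BJ)/def2-SVP in the gas phase. The same path has a reaction energy of -9.0 kcal/mol in electronic energy between the minima at the two ends of the path at B3LYP-D3(BJ)/def2-SVP in the gas phase.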